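Student: In `CC(C)(C)[S@:4]([S:1][CH3:8])=[O:7]>>[CH2:8]=[S:1].CC(C)(C)[S:4][OH:7]`, which bonds change, and how far does the barrier of this step depend on the kind of calculation?

Tutor: Start with the bonds to be made and broken: H8-O7 forms, while H8-C8 and S1-S4 break. As drawn, from left to right, this step is a syn elimination of a thiosulfinate over five centres, giving a thiocarbonyl compound and a sulfenic acid. In the reactant `[CH3:8][S:1][S@:4](=[O:7])C(C)(C)C`, S4 bears a tert-butyl group and a double bond to O7, and S1 bears the methyl carbon C8, which holds H8 among its three hydrogens. At the saddle point the reacting atoms H8, O7, S4, S1 and C8 form a ring of five atoms. C8-S1 rises to a double bond, and S4-O7 drops to a single bond. The products are `[CH2:8]=[S:1]`, with S1 now bound to C8 alone, and `CC(C)(C)[S:4][OH:7]`, with the former H8 now on O7.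

Counted from the reactant at its lowest located minimum: electronic energies, gas phase, geometries from B3LYP-D3(BJ)/def2-SVP throughout. At B3LYP/def2-SVP this step's barrier is 17.8 kcal/mol, at B3LYP-D3(BJ)/def2-SVP 18.1 kcal/mol: a move by +0.3 kcal/mol. Computed alike, 96 steps of its class show a median move of +0.7 kcal/mol; the middle eight tenths reach from +0.1 kcal/mol to +1.9 kcal/mol: this step lies inside that span. In size the class's median move, +0.7 kcal/mol, stays under the allowance, so the allowance matters more; what carries over to a next step computed alike is the barrier at B3LYP/def2-SVP plus the class's median, with an allowance of 1.2 kcal/mol, as an estimate of the barrier at B3LYP-D3(BJ)/def2-SVP: the sum lay that near in eight of ten or more of the steps counted. Left as it stands, this step's 17.8 kcal/mol at B3LYP/def2-SVP lies 0.3 kcal/mol from its barrier at B3LYP-D3(BJ)/def2-SVP; the sum with the median is 18.5 kcal/mol, 0.4 kcal/mol the distance left: within the allowance; here the barrier at B3LYP/def2-SVP taken as it is lies nearer than the sum. This step is one of the 96 steps counted. A basis as small as def2-SVP describes oxidised sulfur poorly. With the geometries unchanged, a better level, ωB97M-V/def2-TZVP, gives this step a barrier of 28.2 kcal/mol.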